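One reaction stood before the forecaster: `COC(=O)C[C:7]#[C:6][CH2:8][O:2][S:9]C>>COC(=O)C[C:7](=[C:6]=[CH2:8])[S@:9](C)=[O:2]`. The forecaster pictured the sulfur lone pair reaching for the far alkyne carbon C7 as the carbon-oxygen bond at C8 loosened. As drawn, from left to right, this step is a [2,3]-sigmatropic rearrangement of a propargylic sulfenate to an allenyl sulfoxide.

I read the drawing myself, atom by atom. C7 and C6 share the triple bond. C7 carries a methylene that leads to the ester group. C6 is bonded to the methylene carbon C8. C8 is bonded to O2, O2 to S9, and S9 carries a methyl group. On the right, S9 is bonded to C7 and O2 stays on S9. So C7-S9 forms and C8-O2 breaks. C7-C6 drops to a double bond. C6-C8 rises to a double bond, and so does O2-S9. The five atoms C7, C6, C8, O2 and S9 make the ring of the transition state. I fix that and move on.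

I go through the forecaster's reasoning next. The forecaster expected a strongly exothermic step. It reasoned that a weak sulfur-oxygen single bond would give way to a very strong sulfur-oxygen double bond. The forecaster inferred an early transition state from that. The forming carbon-sulfur contact should still reach well beyond a normal single bond. The breaking carbon-oxygen bond should be only moderately stretched. The forecaster reasoned that good overlap of the sulfur lone pair with the alkyne would help the barrier. It expected the bending of the linear alkyne to cost something.

Here the drawing ends and the calculation starts. I need the energies of the path. Here the level is ωB97M-V/def2-TZVP//B3LYP-D3(BJ)/def2-SVP in the gas phase, energies are told in electronic energy and a barrier is measured from the reactant at its lowest located minimum, save where something else is named. I take the two ends of the path. The calculation places a -4.7 kcal/mol reaction energy at ωB97M-V/def2-TZVP//B3LYP-D3(BJ)/def2-SVP in the gas phase, in electronic energy, between the reactant and the product, each at its lowest located minimum between them. Now the climb. One set of structures, the saddle point and the minima on both sides as optimised at B3LYP-D3(BJ)/def2-SVP, gives a barrier in electronic energy above the reactant at its lowest located minimum in the gas phase of 22.3 kcal/mol at B3LYP-D3(BJ)/def2-SVP, 23.9 kcal/mol at B3LYP/6-31G(d), 16.8 kcal/mol at PBE0-D3(BJ)/def2-TZVP, 22.3 kcal/mol at ωB97X-D/def2-TZVP and 22.2 kcal/mol at ωB97M-V/def2-TZVP. The blind forecast of 22.0 kcal/mol for the barrier in electronic energy above the reactant at its lowest located minimum at ωB97M-V/def2-TZVP//B3LYP-D3(BJ)/def2-SVP in the gas phase was 0.2 kcal/mol too low, which counts as a hit.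

I go to the saddle point itself. It carries a single imaginary frequency of 315i cm-1. I take the carbon-oxygen bond now. The path opens with a C8-O2 distance of 1.42 Å at the reactant end of the path. The saddle point holds a C8-O2 distance of 1.89 Å at the transition state. The forecast of 1.95 Å for C8-O2 was 0.06 Å too long, which counts as a hit.

The carbon-sulfur bond comes next. In the optimised structure I find a C7-S9 distance of 2.26 Å. The forecast of 2.45 Å for C7-S9 was 0.19 Å too long. The path closes with a C7-S9 distance of 1.86 Å at the product end of the path.

Lengths are settled, so I move to electrons. Charges are IAO charges and bond orders are Wiberg bond orders in the IAO basis, at B3LYP-D3(BJ)/def2-SVP. The saddle point has a bond order of 0.43 for C7-S9 at the transition state and a bond order of 0.48 for C8-O2. I check the ring bonds as well. The same structure carries a bond order of 2.26 for C7-C6, a bond order of 1.43 for C6-C8 and a bond order of 1.12 for O2-S9. Now the sulfur and the oxygen. S9 goes from 0.32 e on S9 at the reactant end of the path to 0.71 e on S9 at the transition state. O2 goes from -0.50 e on O2 at the reactant end of the path to -0.66 e on O2 at the transition state.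

What does the motion over the saddle point look like? C7-S9 makes up 25% of the stretching of the two forming and breaking bonds in the imaginary mode, and C8-O2 makes up 75% of the stretching of the two forming and breaking bonds in the imaginary mode. What does the whole path look like? Along the path the bonds change in one stage, and along the path C7-S9 and C8-O2 change together.

One question remains: how far has each bond come? C7-S9 has covered 55% of the way to its product bond order at the transition state. C8-O2 has covered 51% of the way to its product bond order. On average the two forming and breaking bonds stand at 53% of their change in bond order. The blind forecast that the transition state would be early does not hold: the saddle point is central.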